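`[Cl:1][C:9][Cl:2].CC(=O)OCC[C:8]#[CH:5]>>CC(=O)OCC[C:8]1=[CH:5][C:9]1([Cl:1])[Cl:2]`

`[Cl:1][C:9][Cl:2].FC(F)C[C:8]#[CH:5]>>FC(F)C[C:8]1=[CH:5][C:9]1([Cl:1])[Cl:2]`

The pair shown is made of two reactions of a single class: from left to right as drawn, an addition of a singlet carbene to an alkyne (a cyclopropene forms) each time.

One swap separates the two structures: where the acetoxymethyl member has an acetoxymethyl group, the difluoromethyl member has a difluoromethyl group. Everything in these notes on the drawing goes for both members. Left-hand side: two separate molecules. One is the carbene, C9 with Cl1 and Cl2 on it. The other is a terminal alkyne with its triple bond between C8 and C5; C5 carries the hydrogen, C8 carries the chain. Right-hand side: one molecule, a cyclopropene, whose ring has three atoms. Those atoms are C5, C8 and C9, with both chlorines on C9. New on the right: C9-C5 and C9-C8, the two bonds that close the ring. C5-C8 is triple on the left and double on the right, and no bond is lost outright. Now the swapped group. On both sides it is bonded to a methylene carbon, and that methylene carbon is bonded to C8. That puts the group further off: it is neither on an atom whose bonds change nor next to one.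

A difference of 1.0 kcal/mol or less is too close to call; above that, the lower reaction energy is the more negative or less positive one; the level B3LYP-D3(BJ)/def2-SVP and the gas phase are common to the four reaction energies; neither kind of energy has structures of its own: structures and harmonic frequencies are those of B3LYP-D3(BJ)/def2-SVP; one definition serves both members: right-hand side less left-hand side, taken between the separate, relaxed molecules of the two sides; zero-point correction means adding, for each molecule, the energy that its harmonic vibrations keep at absolute zero.

In electronic energy the acetoxymethyl member shows a reaction energy of -75.0 kcal/mol, the difluoromethyl member one of -71.7 kcal/mol, so that the acetoxymethyl member lies 3.3 kcal/mol lower.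

In the zero-point-corrected energy, -71.2 kcal/mol is computed as the reaction energy of the acetoxymethyl member, -68.1 kcal/mol as that of the difluoromethyl member, so that the acetoxymethyl member lies 3.1 kcal/mol lower.

Subtracting the acetoxymethyl member's reaction energy from the difluoromethyl member's gives the energy of a formal exchange: the difluoromethyl member's reaction forwards, the acetoxymethyl member's backwards.

As the kind of energy changes, the acetoxymethyl member's reaction energy shifts by +3.8 kcal/mol, the difluoromethyl member's by +3.6 kcal/mol; with its sign, the difference is +3.3 kcal/mol before and +3.1 kcal/mol after the change, 0.2 kcal/mol apart.

The count for this class covers 177 pairs built from 135 reactions: signs aside, the median is 3.7 kcal/mol for a reaction energy's shift and 0.1 kcal/mol for a difference's change, and 0.2 kcal/mol bounds the change in eight pairs out of ten; ranking is possible in electronic energy for 79 pairs: in the zero-point-corrected energy the ranking comes out the same in 76, opposite in none, too close to call in 3; this pair is part of that count.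

Looking ahead to the next pair of this class, take the difference as it stands in electronic energy and use that value in the zero-point-corrected energy: eight pairs out of ten stay within 0.2 kcal/mol; the lower member stays the lower in 76 of 79 pairs that can be ranked; for a single reaction energy the median shift is 3.7 kcal/mol, two times the difference's 0.1 kcal/mol or more; the 0.2 kcal/mol reflects how the differences scatter, not how accurate the harmonic treatment is.

In this pair the difference changes by 0.2 kcal/mol, within the rule's 0.2 kcal/mol; and the acetoxymethyl member keeps the lower reaction energy from electronic energy to the zero-point-corrected energy.

How often such an estimate holds was counted on some computed cases of the class; for further cases it may hold less often.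

On the same geometries the more reliable ωB97M-V/def2-TZVP gives electronic reaction energies of -68.0 kcal/mol for the acetoxymethyl member and -66.3 kcal/mol for the difluoromethyl member.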